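The drawn structures set out this case: `CC(=O)O/[CH:9]=[CH:6]/[CH:8]=[CH2:3].CC(=O)OC[CH:4]=[O:1]>>CC(=O)OC[C@@H:4]1[CH2:3][CH:8]=[CH:6][C@@H:9](OC(C)=O)[O:1]1`. On the four-carbon chain, C9 carries an acetoxy group through oxygen, while C3 is an unsubstituted methylene end. C8 and C6 carry only hydrogen. The aldehyde carbon C4 bears an acetoxymethyl group and is double-bonded to O1. As drawn, from left to right, this step is a hetero-Diels-Alder reaction of a diene with a heterodienophile. The new bonds C3-C4 and C9-O1 form, so a six-membered ring closes in the drawn product, and C9 ends up bonded to two oxygens. C4-O1, C3-C8 and C6-C9 each drop to a single bond, and C8-C6 rises to a double bond.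

From the structures alone, one would expect the acetoxy oxygen to be only a weak donor. The forecaster judged the aldehyde to be modestly activated by its acetoxymethyl arm. It reasoned that losing the strong carbon-oxygen pi bond would carry a price. A concerted but asynchronous path was expected, with a barrier somewhat above that of a comparably substituted all-carbon case. For the reaction energy, the forecaster reasoned that two pi bonds would give way to two single bonds, one of them a strong carbon-oxygen bond. The reaction should therefore release energy, though less than a carbocyclic ring closure should, because the carbonyl pi bond would be costly to lose.

The calculation takes up both questions under one convention. Unless something else is named, barriers are counted from the separated molecules and given in electronic energy, in the gas phase, at ωB97M-V/def2-TZVP//B3LYP-D3(BJ)/def2-SVP. The calculation finds an 18.5 kcal/mol barrier above the separated molecules, in electronic energy at ωB97M-V/def2-TZVP//B3LYP-D3(BJ)/def2-SVP in the gas phase. The blind forecast of 27.0 kcal/mol for the barrier in electronic energy above the separated molecules at ωB97M-V/def2-TZVP//B3LYP-D3(BJ)/def2-SVP in the gas phase proved 8.5 kcal/mol too high.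

The separated molecules are one starting point, and the complex that the two molecules form is another. The same saddle point has a 24.9 kcal/mol barrier above the complex of the two partners, in electronic energy at ωB97M-V/def2-TZVP//B3LYP-D3(BJ)/def2-SVP in the gas phase. The gap between the two starting points can also be stated for the level at which the geometries were optimised. Counted from the complex of the two partners the barrier in electronic energy at B3LYP-D3(BJ)/def2-SVP in the gas phase is 9.9 kcal/mol higher than counted from the separated molecules. The depth of the complex is no sharp number here: in a double-zeta basis close partners borrow each other's basis functions, and that lowers both the complex and the transition state by a few kcal/mol against the separated molecules.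

The level of theory is the next thing to vary, with the geometries kept. One set of structures, the saddle point and the minima on both sides as optimised at B3LYP-D3(BJ)/def2-SVP, gives a barrier in electronic energy above the separated molecules in the gas phase of 11.7 kcal/mol at B3LYP-D3(BJ)/def2-SVP, 20.9 kcal/mol at B3LYP/6-31G(d), 14.5 kcal/mol at PBE0-D3(BJ)/def2-TZVP and 18.5 kcal/mol at ωB97M-V/def2-TZVP. Two of these values can also be stated as shifts. Going from B3LYP-D3(BJ)/def2-SVP to B3LYP/6-31G(d)//B3LYP-D3(BJ)/def2-SVP, in electronic energy in the gas phase, raises the barrier, counted from the separated molecules, by 9.2 kcal/mol. In the same way, going from B3LYP-D3(BJ)/def2-SVP to PBE0-D3(BJ)/def2-TZVP//B3LYP-D3(BJ)/def2-SVP, in electronic energy in the gas phase, raises the barrier, counted from the separated molecules, by 2.8 kcal/mol.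

There remains the place where the step leads. The path ends with a reaction energy of -22.2 kcal/mol between the minima at the two ends of the path, in electronic energy at ωB97M-V/def2-TZVP//B3LYP-D3(BJ)/def2-SVP in the gas phase. The same path has a reaction energy of -18.0 kcal/mol between the minima at the two ends of the path, in electronic energy at B3LYP-D3(BJ)/def2-SVP in the gas phase. The step closes with a reaction energy of -34.2 kcal/mol between the separate, relaxed molecules of the two sides, in electronic energy at ωB97M-V/def2-TZVP//B3LYP-D3(BJ)/def2-SVP in the gas phase. The blind forecast of -22.0 kcal/mol for the reaction energy in electronic energy between the separate, relaxed molecules of the two sides at ωB97M-V/def2-TZVP//B3LYP-D3(BJ)/def2-SVP in the gas phase proved 12.2 kcal/mol too high.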